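`C[C:4]1=[C:6](c2cccc(C(F)(F)F)c2)[CH2:1][O:5][S@:7](=O)[CH2:3]1`

In the sultine a methyl group sits on C4, and a phenyl ring sits on C6, with a trifluoromethyl group at a meta position of that phenyl ring. C1 and C3 are methylene carbons, C1 bonded to the ring oxygen O5 and C3 bonded to the sulfur S7. The reaction as drawn is `C[C:4]1=[C:6](c2cccc(C(F)(F)F)c2)[CH2:1][O:5][S@:7](=O)[CH2:3]1>>C[C:4]([C:6](c1cccc(C(F)(F)F)c1)=[CH2:1])=[CH2:3].O=[S:7]=[O:5]`. The step drawn here, read from left to right, is a retro-hetero-Diels-Alder loss of sulfur dioxide from a sultine to a diene.

On the left stands one molecule, a six-membered ring of four carbons, O5 and S7, with a double bond between C4 and C6. S7 carries a second oxygen outside the ring and is a stereocentre as drawn. On the right stand two molecules. One is the diene, an open chain of four carbons in the order C3, C4, C6, C1, with a methylene group at each end. The other is sulfur dioxide, made up of S7, O5 and the second oxygen.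

Two bonds break: C3-S7 and C1-O5. The product side has no bond between a pair of atoms that were unbonded on the left; what is new there is double bonds. C3-C4 rises to a double bond. C6-C1 rises to a double bond. O5-S7 rises to a double bond. C4-C6 drops to a single bond. O5, with two partners on the left, has S7 as its one partner on the right. S7, with three partners on the left, has two on the right, both of them oxygen, and its stereocentre is gone.

Reaction energies are differences between the separate, relaxed molecules of the two sides; the geometries come from B3LYP-D3(BJ)/def2-SVP and stay the same at both levels; the comparison is of electronic energies in the gas phase. The reaction energy of this step is 16.5 kcal/mol at B3LYP-D3(BJ)/def2-SVP, 6.0 kcal/mol at B3LYP-D3(BJ)/def2-TZVP; that is a shift of -10.5 kcal/mol. Within the class, over 326 counted steps, the shift has a median of -10.8 kcal/mol, eight of ten from -11.6 kcal/mol to -10.1 kcal/mol; among those counted, this step lies inside that span. Given a further step of the class, the estimate of the reaction energy at B3LYP-D3(BJ)/def2-TZVP is the value at B3LYP-D3(BJ)/def2-SVP less 10.8 kcal/mol, allowing 0.8 kcal/mol, as far as that span reaches from the median; it is the shift's spread that the margin measures: how near either level comes to the true value is another matter. On this step: 16.5 kcal/mol less 10.8 kcal/mol gives 5.7 kcal/mol, against 6.0 kcal/mol at B3LYP-D3(BJ)/def2-TZVP, 0.3 kcal/mol away, inside the margin.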